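Let us put both reactants on the board and read what sits around the reacting atoms. The amino member is `C[C:4](C)(O[C:6](N)=[O:9])[C:8](N)=O`, the hydroxy member is `C[C:4](C)(O[C:6](N)=[O:9])[C:8](=O)O`. C4 is a quaternary carbon with two methyl groups, an oxygen and the acyl carbon C8. That oxygen carries C6, which bears an amino group and the doubly bonded O9. In the products, `C[C:4]1(C)O[C:6]1(N)[O:9][C:8](N)=O` and `C[C:4]1(C)O[C:6]1(N)[O:9][C:8](=O)O`, C4 and C6 share a three-membered ring with the bridging oxygen, and C8 hangs on O9. Three bonds are redrawn: C4-C6 forms, C8-O9 forms, C4-C8 breaks. The four reacting atoms make a ring of four at the transition state.

What we vary is the group on C8, an amino group or a hydroxy group. It sits directly on an atom that gives up one bond and takes on another.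

What would one expect from the structures alone? The forecaster reasoned that the attachment of O9 to C8 should decide the matter, and that it should go more readily at a carbon with less electron density. It thought that the amide nitrogen would feed its lone pair into the carbonyl group and blunt C8 as an acceptor. The hydroxy oxygen was expected to donate less and to pull more inductively, which should also help C8 let go of C4. The forecaster concluded that the hydroxy member would have the lower barrier.

Now we need energies, and a convention for them: what follows is electronic energy at B3LYP-D3/TZVP in the gas phase wherever nothing else is named, with each barrier counted from the reactant as the data set optimised it on its own. The energies are the RGD1 data set's own, at B3LYP-D3/TZVP; the set assigned each saddle point to its reaction with a trained classifier and reports no path followed from any of them at a DFT level; bond orders and charges are ours, at B3LYP-D3(BJ)/def2-SVP on the data set's geometries. On the two barriers: the blind forecast that the hydroxy member would have the lower barrier does not hold: the barrier in electronic energy at B3LYP-D3/TZVP in the gas phase (above the reactant as the data set optimised it on its own) for the amino member, 91.1 kcal/mol, and that for the hydroxy member, 91.9 kcal/mol, are about the same. Side by side, the barrier in electronic energy at B3LYP-D3/TZVP in the gas phase (above the reactant as the data set optimised it on its own) of the hydroxy member and that of the amino member lie 0.8 kcal/mol apart, which counts as about the same.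

Next we look at each saddle point, and for that we note that the charges are IAO charges and the bond orders are of Wiberg's kind, in the IAO basis, at B3LYP-D3(BJ)/def2-SVP on the data set's geometries. The varied group stands on C8. We ask about its charge: the charge on C8 at the transition state of the amino member, 0.54 e, is more negative than that at the transition state of the hydroxy member, 0.61 e. For the remaining reacting atoms, the two members are about the same in the mean share of their change in bond order that the three forming and breaking bonds have made, the charge on C4, the charge on O9 and the charge on C6, all at the transition state.

Then the two bonds at C8. In one case, C4-C8 and C8-O9 are about equally far along at the transition state of the amino member; in the other, at the transition state of the hydroxy member, C4-C8 and C8-O9 are about equally far along. The ring closure is the remaining bond: at the transition state of the amino member, C4-C6 is less advanced than C8-O9, and at the transition state of the hydroxy member, C8-O9 is further along than C4-C6. On how evenly the bonds change, the calculation gives a synchronicity of 0.76 at the transition state of the amino member and a synchronicity of 0.81 at the transition state of the hydroxy member. On position, the transition state is central in both members.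

Finally we compare the product sides: the reaction energy in electronic energy at B3LYP-D3/TZVP in the gas phase (between the molecules of the two sides, each as the data set optimised it on its own) for the amino member, 34.5 kcal/mol, is lower than that for the hydroxy member, 36.8 kcal/mol.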